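The question is which bonds change between the labelled atoms of this pyrone and this alkyne, and what barrier the step has in the calculation.

As drawn in `O=c1o[cH:2][cH:7][cH:9][c:6]1C(F)(F)F.c1ccc([C:8]#[CH:5])nc1>>O=C1O[C@H:2]2[CH:7]=[CH:9][C@:6]1(C(F)(F)F)[CH:5]=[C:8]2c1ccccn1`, a trifluoromethyl group sits on the reacting atom C6, and the lactone carbonyl carbon stands next to it in the ring; the other reacting atom of the pyrone, C2, carries one hydrogen and is bonded to the ring oxygen. On the alkyne, C8 carries the pyridine ring, attached through the carbon next to the pyridine nitrogen, and C5 is the terminal carbon with its one hydrogen. As drawn, from left to right, this step is a Diels-Alder reaction of a 2-pyrone with an alkyne.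

The pyrone is a six-membered ring of five carbons and one oxygen. Its carbons C2, C7, C9 and C6 make up the diene: drawn with localised bonds, the double bonds lie at C7-C2 and C6-C9, with the single bond C9-C7 between them. The alkyne brings its triple bond C5-C8. Two bonds form: C6-C5 joins the carbon bearing the trifluoromethyl group to the terminal alkyne carbon, and C2-C8 joins the carbon beside the ring oxygen to the carbon bearing the pyridine ring. C7-C2 drops to a single bond, C6-C9 drops to a single bond, C9-C7 rises to a double bond, and C5-C8 becomes a double bond.

New in the product `O=C1O[C@H:2]2[CH:7]=[CH:9][C@:6]1(C(F)(F)F)[CH:5]=[C:8]2c1ccccn1` is a bicycle: C2 and C6 are bridgeheads linked by three bridges, namely the ring oxygen with the carbonyl carbon, the pair C7 and C9, and the pair C8 and C5. C6 now bears four carbons, and C2 bears its hydrogen, the ring oxygen, C7 and C8.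

Barriers from the separated molecules, in electronic energy, in the gas phase, on geometries optimised at B3LYP-D3(BJ)/def2-SVP. This step's barrier reads 13.9 kcal/mol at B3LYP-D3(BJ)/def2-SVP and 18.8 kcal/mol at B3LYP-D3(BJ)/def2-TZVP, a move by +4.9 kcal/mol. Over 163 steps of the class, computed alike, that change has a median of +3.7 kcal/mol; its middle eight tenths run from +2.9 kcal/mol to +4.6 kcal/mol: this step lies over the upper end of that span. For a next step of this class computed alike: add the class's median to the barrier at B3LYP-D3(BJ)/def2-SVP and allow for 0.9 kcal/mol: in eight of ten or more of these steps the sum lay that near the barrier at B3LYP-D3(BJ)/def2-TZVP. This step's own sum, 17.6 kcal/mol, misses its barrier at B3LYP-D3(BJ)/def2-TZVP by 1.2 kcal/mol: more than the allowance; without the median added the miss is 4.9 kcal/mol; this step is one of the 163 steps counted.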